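`CCC[C:9]#[N+:7][S-:5].CS(=O)(=O)[C:3]#[N:2]`

We change one thing on the board: the group on C9. In one reaction it is propyl, a chain of three carbons, drawn as `CCC[C:9]#[N+:7][S-:5].CS(=O)(=O)[C:3]#[N:2]>>CCC[c:9]1[n:7][s:5][c:3](S(C)(=O)=O)[n:2]1`. In the other it is 1,3-dioxolan-2-yl, a ring carbon bonded to two oxygens, and the drawing becomes `C1COC([C:9]#[N+:7][S-:5])O1.CS(=O)(=O)[C:3]#[N:2]>>CS(=O)(=O)[c:3]1[s:5][n:7][c:9](C2OCCO2)[n:2]1`. Everything else stays: the same partner `CS(=O)(=O)[C:3]#[N:2]`, with its cyano group C3 and N2 and the methanesulfonyl group on C3, and the same run of atoms C9, N7, S5 in the other molecule.

Two bonds form in each reaction, C9-N2 and S5-C3. Each product holds a new five-membered ring. Inside that ring N7 stays bonded to both C9 and S5, and C3 keeps its link to N2.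

Where does the change sit? Directly on C9, an atom that takes on a new bond, as one end of C9-N2. S5 lies two bonds from C9, through N7, and it is the end of the same molecule that takes up S5-C3.

So we have three questions for the board. What does swapping the group on C9 do to the barrier? What happens to C9-N2, the bond that starts at the changed atom? And what happens to S5-C3, two bonds away from it?

Energies next. The setting, unless another is named: electronic energy, ωB97M-V/def2-TZVP//B3LYP-D3(BJ)/def2-SVP, the gas phase, with a barrier measured from the separated molecules. In the calculation, going from the propyl member to the 1,3-dioxolan-2-yl member lowers the barrier in electronic energy above the separated molecules at ωB97M-V/def2-TZVP//B3LYP-D3(BJ)/def2-SVP in the gas phase by 1.2 kcal/mol, from -1.6 kcal/mol to -2.8 kcal/mol.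

Now the two saddle points, one beside the other. By bond order is meant the Wiberg bond order in the IAO basis, at B3LYP-D3(BJ)/def2-SVP. The group stands on C9. The bond to ask about next is C9-N2. In the optimised structures, C9-N2 at the transition state of the propyl member, 2.38 Å, is shorter than that bond at the transition state of the 1,3-dioxolan-2-yl member, 2.42 Å. Writing up both new bonds for each structure, we have 2.38 Å for C9-N2 and 2.41 Å for S5-C3 at the transition state of the propyl member beside 2.42 Å for C9-N2 and 2.39 Å for S5-C3 at the transition state of the 1,3-dioxolan-2-yl member. Turning to S5-C3 and to the progress of the two new bonds, the two members are about the same in the S5-C3 distance, the share of its change in bond order that C9-N2 has made and the share of its change in bond order that S5-C3 has made, all at the transition state.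

Where do these structures stand along the path? The transition state is early in both members. And where does each step end? Across the whole step, the reaction energy in electronic energy between the separate, relaxed molecules of the two sides at ωB97M-V/def2-TZVP//B3LYP-D3(BJ)/def2-SVP in the gas phase for the propyl member, -65.5 kcal/mol, is higher than that for the 1,3-dioxolan-2-yl member, -69.4 kcal/mol.

We close on the barriers once more, this time at the level of the geometries: the barrier in electronic energy above the separated molecules at B3LYP-D3(BJ)/def2-SVP in the gas phase for the propyl member, -6.4 kcal/mol, is higher than that for the 1,3-dioxolan-2-yl member, -7.9 kcal/mol.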